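What does this lactam ring come apart into, which bonds change, and what is its barrier?

Take the drawn structures and the groups on them: `O=[C:1]1[CH2:7][CH2:4][N:9]1c1ccc(F)cc1>>O=[C:1]=[N:9]c1ccc(F)cc1.[CH2:7]=[CH2:4]`. The step drawn here, read from left to right, is a [2+2] cycloreversion of a beta-lactam to an alkene and an isocyanate.

The reactant, `O=[C:1]1[CH2:7][CH2:4][N:9]1c1ccc(F)cc1`, holds a four-membered ring. Read round it by the labels. C1 is the carbonyl carbon: it bears an oxygen by a double bond outside the ring, and it is joined on one side to the ring nitrogen N9 and on the other to the methylene carbon C7. C7 is joined to another methylene carbon, C4, and C4 is bonded in turn to N9. C7 and C4 each carry two hydrogens and no other group. C7 therefore stands next to the carbonyl group, and C4 stands next to the nitrogen. N9 is an amide nitrogen with three bonds: to C1, to C4 and to a fluorophenyl group. That group is a benzene ring with its fluorine para to N9.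

Two bonds of the ring break: C7-C1 breaks, and C4-N9 breaks. These two bonds share no atom. The other two ring bonds are the ones that gain order: C7-C4 rises to a double bond, and N9-C1 rises to a double bond. The carbon-oxygen double bond on C1 and the bonds of the fluorophenyl group are absent from the list of changes.

Two molecules stand on the right. One is the alkene `[CH2:7]=[CH2:4]`, whose carbon-carbon double bond is new, with C7 and C4 as its two methylene ends. The other is the isocyanate `O=[C:1]=[N:9]c1ccc(F)cc1`, where C1 now bears two double bonds, one to oxygen and one to N9, and N9 bears C1 and the fluorophenyl group.

Both barriers count from the reactant at its lowest located minimum, at B3LYP-D3(BJ)/def2-SVP in the gas phase, with geometries and harmonic frequencies of that level; in this class one molecule passes through the saddle point. Vibrations keep half a quantum each even at absolute zero: the zero-point energy; its change on the way to the saddle point goes into the barrier. In electronic energy 58.4 kcal/mol, with zero-point energy 55.0 kcal/mol: this reaction's correction comes to -3.4 kcal/mol. Over 43 counted reactions of the class: a median of -3.3 kcal/mol, -3.5 kcal/mol to -2.5 kcal/mol for four in five. For a further reaction of the class: its electronic barrier less 3.3 kcal/mol, margin 0.8 kcal/mol: enough in at least four of five counted reactions. Here: 55.1 kcal/mol with the median correction, 55.0 kcal/mol by the calculation: 0.1 kcal/mol apart, inside the margin.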